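What happens to the ring in this reaction, and how high is the barrier?

Let us start with the drawing: `Fc1c(F)c(F)c(-c2cccc([C:4]3=[CH:1][C:9](=[O:6])[C:8](=[O:3])[O:5]3)c2)c(F)c1F>>Fc1c(F)c(F)c(-c2cccc([C:4]([CH:1]=[C:9]=[O:6])=[O:5])c2)c(F)c1F.[C-:8]#[O+:3]`. The reactant holds a five-membered ring. C8 carries the carbonyl oxygen O3 and sits between the ring oxygen O5 and C9. C9 carries a carbonyl oxygen of its own, O6, and is joined to C1, the one ring carbon with a hydrogen. C1 is double-bonded to C4, and C4 carries O5 and an aryl ring, whose meta position holds a pentafluorophenyl group. On the right of the arrow, C8 and O3 stand apart as carbon monoxide. As drawn, from left to right, this step is a loss of carbon monoxide from a furan-2,3-dione to an alpha-oxoketene. Two bonds break, O5-C8 and C8-C9, and both sit at C8. Along with them, C1-C4 drops to a single bond, C9-C1 rises to a double bond, O5-C4 rises to a double bond and C8-O3 rises to a triple bond.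

From the structures one would expect the two bonds at C8 to differ. The forecaster reasoned that a bond between two adjacent carbonyl carbons should be weak. It expected C8-C9 to stretch first and O5-C8 to linger until the barrier was crossed. That would give a path in two stages, with carbon-carbon cleavage and then oxygen-carbon cleavage. The forecaster concluded that the carbon-carbon bond would be largely broken at the saddle and that the transition state would lie roughly midway. It guessed the height of the barrier from that same cleavage.

Now we can walk along the path. Energies are given in electronic energy at B3LYP-D3(BJ)/def2-SVP in the gas phase, unless something else is named, and a barrier is counted from the minimum at the reactant end of the path. Charges are IAO charges and bond orders are Wiberg bond orders in the IAO basis. Look at O5-C8 and C8-C9: at 25% of the stretch of the path in which the bonds change the electronic energy at B3LYP-D3(BJ)/def2-SVP in the gas phase is 21.3 kcal/mol above the minimum at the reactant end of the path, with O5-C8 at 1.82 Å (bond order 0.50), C8-C9 at 1.77 Å (0.68).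

Where does the transition state lie? The transition state comes at 49% of the stretch of the path in which the bonds change. What do O5-C8 and C8-C9 look like there? At 49% of the stretch of the path in which the bonds change the electronic energy at B3LYP-D3(BJ)/def2-SVP in the gas phase is 28.0 kcal/mol above the minimum at the reactant end of the path, with O5-C8 at 2.07 Å (bond order 0.25), C8-C9 at 2.08 Å (0.36). The blind forecast that the transition state would be central does not hold: judged by how far the bond changes have come, the transition state is late.

The climb comes out as a barrier in electronic energy above the minimum at the reactant end of the path at B3LYP-D3(BJ)/def2-SVP in the gas phase that comes to 28.0 kcal/mol. Beside it stands a barrier in electronic energy above the minimum at the reactant end of the path at ωB97M-V/def2-TZVP//B3LYP-D3(BJ)/def2-SVP in the gas phase that comes to 27.7 kcal/mol. On the height, the blind forecast of 31.0 kcal/mol for the barrier in electronic energy above the minimum at the reactant end of the path at B3LYP-D3(BJ)/def2-SVP in the gas phase lies 3.0 kcal/mol over the calculated value.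

Do O5-C8 and C8-C9 change together or one after the other? O5-C8 reaches half of its change at 26% of the stretch of the path in which the bonds change, and C8-C9 reaches half of its change at 43% of that stretch. The blind forecast that C8-C9 would change before O5-C8 along the path does not hold: along the path C8-C9 lags behind O5-C8. For the profile as a whole, the forecast that the path would run in two stages does not hold: the path runs in one stage.

Now take O5-C8 and C8-C9 once more: at 99% of the stretch of the path in which the bonds change the electronic energy at B3LYP-D3(BJ)/def2-SVP in the gas phase is 23.0 kcal/mol above the minimum at the reactant end of the path, with O5-C8 at 2.48 Å (bond order 0.07), C8-C9 at 2.71 Å (0.05). The point at 99% of that stretch is not the path's end: its energy stands 4.3 kcal/mol above the minimum at the product end of the path. The calculation gives a reaction energy in electronic energy between the minima at the two ends of the path at B3LYP-D3(BJ)/def2-SVP in the gas phase that comes to 18.7 kcal/mol. This step's reaction energy is better taken from ωB97M-V/def2-TZVP, which on the same geometries gives +11.7 kcal/mol.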